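`COc1ccc(-[c:8]2[n:4][n:9][n:3](C)[n:6]2)cc1`

One position varies in this series: the group on C8. Four groups are tried there, in the reactants `COc1ccc(-[c:8]2[n:4][n:9][n:3](C)[n:6]2)cc1` (4-methoxyphenyl), `C[n:3]1[n:9][n:4][c:8](-c2ccc([N+](=O)[O-])cc2)[n:6]1` (4-nitrophenyl), `C[n:3]1[n:9][n:4][c:8](-c2ccc(Cl)cc2)[n:6]1` (4-chlorophenyl) and `C[n:3]1[n:9][n:4][c:8](C(F)(F)F)[n:6]1` (trifluoromethyl). Each of these molecules is built on a five-membered ring of one carbon and four nitrogen atoms, with a methyl group on one of the nitrogens. Read round the ring, the atoms are C8, N4, N9, N3 and N6, and the methyl group stands on N3, as the labelled reaction of the 4-methoxyphenyl member makes plain: `COc1ccc(-[c:8]2[n:4][n:9][n:3](C)[n:6]2)cc1>>COc1ccc([C:8]#[N+:6][N-:3]C)cc1.[N:4]#[N:9]`.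

Two bonds of the ring break in each member, C8-N4 and N3-N9. N4 and N9 leave as a nitrogen molecule, `[N:4]#[N:9]`, with N9-N4 drawn as a triple bond. The remaining chain of C8, N6 and N3 is drawn in `C[N-:3][N+:6]#[C:8]c1ccc(OC)cc1` with a triple bond C8-N6, a positive charge on N6 and a negative charge on N3. The group on C8 stays attached, and the bond joining it to C8 is drawn single on both sides.

The members differ next to a reacting atom or beyond it. Three of them form one group: each has a phenyl ring on C8, and the methoxy, nitro or chloro substituent stands on the ring carbon opposite the one bonded to C8. The trifluoromethyl member is built differently: the carbon that bears the three fluorines is bonded directly to C8. Does a change at either place reach the barrier, and by how much? Which other quantity changes along with it?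

Unless something else is named, an energy here is an electronic energy at ωB97M-V/def2-TZVP on geometries from B3LYP-D3(BJ)/def2-SVP in the gas phase, and a barrier is counted from the reactant at its lowest located minimum. With the 4-methoxyphenyl and 4-nitrophenyl members side by side, the barrier in electronic energy above the reactant at its lowest located minimum at ωB97M-V/def2-TZVP//B3LYP-D3(BJ)/def2-SVP in the gas phase for the 4-nitrophenyl member, 52.6 kcal/mol, is higher than that for the 4-methoxyphenyl member, 51.4 kcal/mol. The 4-chlorophenyl member can be held against the trifluoromethyl member: the barrier in electronic energy above the reactant at its lowest located minimum at ωB97M-V/def2-TZVP//B3LYP-D3(BJ)/def2-SVP in the gas phase for the 4-chlorophenyl member, 52.2 kcal/mol, and that for the trifluoromethyl member, 52.6 kcal/mol, are about the same. Over all four members, the calculation finds a range of 1.2 kcal/mol between the lowest and the highest value of the barrier in electronic energy above the reactant at its lowest located minimum at ωB97M-V/def2-TZVP//B3LYP-D3(BJ)/def2-SVP in the gas phase in the series.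

The reaction energy is the first quantity to set beside these barriers. In rising order of the reaction energy in electronic energy between the separate, relaxed molecules of the two sides at ωB97M-V/def2-TZVP//B3LYP-D3(BJ)/def2-SVP in the gas phase: the trifluoromethyl member, 26.5 kcal/mol; the 4-methoxyphenyl member, 28.0 kcal/mol, and the 4-chlorophenyl member, 28.8 kcal/mol, about the same; the 4-nitrophenyl member, 30.5 kcal/mol.

For what comes next, bond orders are Wiberg bond orders in the IAO basis and charges are IAO charges, at B3LYP-D3(BJ)/def2-SVP. How far have C8-N4 and N3-N9 come at the saddle point? In the calculation, the transition state is late in all four members. Member by member, on average the two breaking bonds stand at 68% of their change in bond order at the transition state of the 4-methoxyphenyl member, and on average the two breaking bonds stand at 69% of their change in bond order at the transition state of the 4-chlorophenyl member. For the other two, on average the two breaking bonds stand at 71% of their change in bond order at the transition state of the 4-nitrophenyl member, and on average the two breaking bonds stand at 71% of their change in bond order at the transition state of the trifluoromethyl member.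

Where does the charge stand at that point? The atom that carries the varied group is the place to begin: in rising order of the charge on C8 at the transition state: the trifluoromethyl member, -0.02 e; the 4-nitrophenyl member, 0.09 e, and the 4-chlorophenyl member, 0.10 e, and the 4-methoxyphenyl member, 0.10 e, about the same. The two atoms that leave as the nitrogen molecule come next. The computed structure of the 4-methoxyphenyl member has N9 with a charge of -0.06 e at the transition state of the 4-methoxyphenyl member and N4 with a charge of -0.08 e. The 4-nitrophenyl member has N9 with a charge of -0.03 e at the transition state of the 4-nitrophenyl member and N4 with a charge of -0.05 e. In the 4-chlorophenyl member there is N9 with a charge of -0.05 e at the transition state of the 4-chlorophenyl member and N4 with a charge of -0.07 e, and the trifluoromethyl member shows N9 with a charge of -0.02 e at the transition state of the trifluoromethyl member and N4 with a charge of -0.01 e.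

How evenly do the changing bonds move in each member? The calculation assigns a synchronicity of 0.92 at the transition state of the 4-methoxyphenyl member and a synchronicity of 0.90 at the transition state of the 4-nitrophenyl member. Beside these stand a synchronicity of 0.91 at the transition state of the 4-chlorophenyl member and a synchronicity of 0.87 at the transition state of the trifluoromethyl member.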